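Look at what sits on the reacting atoms in `CC(=O)[N-:3]/[N+:5](C)=[N:1]/C.CO/[CH:7]=[CH:6]/C>>CO[C@@H:7]1[N:1](C)[N:5](C)[N:3](C(C)=O)[C@H:6]1C`.

The step drawn here, read from left to right, is a 1,3-dipolar cycloaddition of an azimine to an alkene.

Start with the azimine, a chain of three nitrogens. What sits on its two ends? N3 carries the acetyl group and the formal negative charge, while N1 carries a methyl group and a double bond to the middle atom, N5. That middle atom has a methyl group of its own and the formal positive charge. Now the alkene: what do you find on its two carbons? C7 carries a methoxy group, C6 carries a methyl group, and each has one hydrogen. The methoxy and methyl groups stand trans across the C7-C6 double bond. Which bonds change? N1-C7 forms and N3-C6 forms, while N1-N5 drops to a single bond and C7-C6 drops to a single bond. What do you get? The product is a five-membered ring of three nitrogens and two carbons, and it has no formal charges. Each of its nitrogens carries three single bonds. C7 and C6 are stereocentres in the product as drawn.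

The zero of every barrier is the separated molecules; barriers are told in electronic energy, at B3LYP-D3(BJ)/def2-SVP; a solvent model enters by single points alone, on the geometries optimised in the gas phase. For this step a barrier of 7.1 kcal/mol in the gas phase stands beside one of 10.3 kcal/mol in a conductor-like polarizable continuum model of acetonitrile, and the shift is +3.2 kcal/mol. In the class as counted, 203 steps, eight of ten shifts lie from +1.7 kcal/mol to +6.3 kcal/mol, around a median of +4.1 kcal/mol; this step belongs to those counted and lies within that span. If a further step of this class is in question, the barrier in the conductor-like model of acetonitrile is estimated as the one in the gas phase plus 4.1 kcal/mol; the margin that goes with the estimate is 2.4 kcal/mol, the farthest that the span runs from its median; the margin speaks of the shift alone and leaves open whether the continuum model is right; with 2.4 kcal/mol of margin on 4.1 kcal/mol, eight cases of ten share the sign of the shift, while its size runs from +1.7 kcal/mol to +6.3 kcal/mol. Taking this step as the case, 7.1 kcal/mol plus 4.1 kcal/mol is 11.2 kcal/mol, and the calculation in the conductor-like model of acetonitrile has 10.3 kcal/mol, and that leaves 0.9 kcal/mol, inside the margin; without the 4.1 kcal/mol of the rule the gap is 3.2 kcal/mol.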